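Two bonds have to be made in `COC/[CH:1]=[CH:8]/[CH:2]=[CH2:6].COC(=O)C[CH:5]=[O:3]>>COC[C@H:1]1[CH:8]=[CH:2][CH2:6][O:3][C@@H:5]1CC(=O)OC`: C1-C5 and C6-O3. No bond has to break outright. What gives way instead are the double bonds already in the two molecules. C1-C8 drops to a single bond, C2-C6 drops to a single bond, and C5-O3 drops to a single bond. C8-C2 rises to a double bond. The four-carbon chain of the first molecule runs C1, C8, C2, C6. C1 carries the methoxymethyl group, and C6 is a bare methylene end. C5 is the aldehyde carbon of the second molecule, and it carries a methylene that leads on to the methyl ester. C1 joins C5 and C6 joins O3, so a ring of six atoms closes, with O3 as its one oxygen. The two side groups end up on neighbouring ring atoms, C1 and C5. The step drawn here, read from left to right, is a hetero-Diels-Alder reaction of a diene with a heterodienophile.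

The saddle point on this path is the exo one, and its reacting atoms form a ring of six atoms. How high is the climb to it? Does that figure stay put when the method changes? What happens to it once a solvent surrounds the molecules? And where does the step end up?

For the energies, energies are given in electronic energy at ωB97M-V/def2-TZVP//B3LYP-D3(BJ)/def2-SVP in the gas phase and a barrier is counted from the separated molecules, unless something else is named. The exo saddle point comes out with a 24.6 kcal/mol barrier above the separated molecules, in electronic energy at ωB97M-V/def2-TZVP//B3LYP-D3(BJ)/def2-SVP in the gas phase.

Anyone quoting a barrier has to say which one is meant, so keep the structures and change only the method. One set of structures, the saddle point and the minima on both sides as optimised at B3LYP-D3(BJ)/def2-SVP, gives a barrier in electronic energy above the separated molecules in the gas phase of 16.3 kcal/mol at B3LYP-D3(BJ)/def2-SVP, 22.9 kcal/mol at B3LYP-D3(BJ)/def2-TZVP, 20.2 kcal/mol at ωB97X-D/def2-SVP, 26.4 kcal/mol at ωB97X-D/def2-TZVP and 24.6 kcal/mol at ωB97M-V/def2-TZVP. Each of these can also be read against the level that made the geometries. Take the basis set alone: with B3LYP-D3(BJ)/def2-SVP as the reference, B3LYP-D3(BJ)/def2-TZVP//B3LYP-D3(BJ)/def2-SVP gives a barrier, counted from the separated molecules, that is 6.6 kcal/mol higher, in electronic energy in the gas phase. Take the functional alone: with B3LYP-D3(BJ)/def2-SVP as the reference, ωB97X-D/def2-SVP//B3LYP-D3(BJ)/def2-SVP gives a barrier, counted from the separated molecules, that is 3.9 kcal/mol higher, in electronic energy in the gas phase. Take the two at once: with B3LYP-D3(BJ)/def2-SVP as the reference, ωB97X-D/def2-TZVP//B3LYP-D3(BJ)/def2-SVP gives a barrier, counted from the separated molecules, that is 10.1 kcal/mol higher, in electronic energy in the gas phase.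

The last thing to vary in the calculation is the surroundings of the molecules, with two continuum models for each of two solvents. Going from the gas phase to a conductor-like polarizable continuum model of toluene at B3LYP-D3(BJ)/def2-SVP, in electronic energy, raises the barrier, counted from the separated molecules, by 1.8 kcal/mol, and going from the gas phase to the SMD (solvation model based on density) continuum model of toluene at B3LYP-D3(BJ)/def2-SVP, in electronic energy, raises the barrier, counted from the separated molecules, by 2.4 kcal/mol. Going from the gas phase to a conductor-like polarizable continuum model of acetonitrile at B3LYP-D3(BJ)/def2-SVP, in electronic energy, raises the barrier, counted from the separated molecules, by 3.3 kcal/mol, and going from the gas phase to the SMD (solvation model based on density) continuum model of acetonitrile at B3LYP-D3(BJ)/def2-SVP, in electronic energy, raises the barrier, counted from the separated molecules, by 3.6 kcal/mol.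

That leaves the far side of the saddle point, where the new ring stands complete. The ring closure shows a -23.0 kcal/mol reaction energy between the minima at the two ends of the path, in electronic energy at B3LYP-D3(BJ)/def2-SVP in the gas phase. The same closure shows a -25.7 kcal/mol reaction energy between the minima at the two ends of the path, in electronic energy at ωB97M-V/def2-TZVP//B3LYP-D3(BJ)/def2-SVP in the gas phase.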